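`CC(C)[C:1]1=[CH:2][CH2:5][S:9](=O)(=O)[CH2:8][CH:10]=[C:6]1C>>CC(C)/[C:1](=[C:6](\C)[CH:10]=[CH2:8])[CH:2]=[CH2:5].O=[S:9]=O`

`C[C:6]1=[CH:10][CH2:8][S:9](=O)(=O)[CH2:5][CH:2]=[C:1]1c1ccc(F)cc1>>C/[C:6]([CH:10]=[CH2:8])=[C:1](\c1ccc(F)cc1)[CH:2]=[CH2:5].O=[S:9]=O`

As drawn, from left to right, either reaction is a cheletropic loss of sulfur dioxide from a 2,7-dihydrothiepine 1,1-dioxide to a hexa-1,3,5-triene whose middle double bond is cis along the chain.

The same seven-membered ring of six carbon atoms and one sulfur atom underlies both the isopropyl member and the 4-fluorophenyl member, and its sulfur atom bears two oxygen atoms. In each molecule, S9 is bonded to the methylene carbons C5 and C8. C5 is joined to C2, and C8 to C10. C1-C2 and C10-C6 are the two ring double bonds, and the single bond C6-C1 links them. A methyl group stands on C6 in both members. Both reactions break the two bonds C5-S9 and C8-S9, and no bond forms between atoms that were separate in the reactant. C8-C10, C2-C5 and C6-C1 each rise to a double bond, while C1-C2 and C10-C6 each drop to a single bond. The one group that is changed stands on C1. In the isopropyl member it is an isopropyl group, attached through its central carbon; in the 4-fluorophenyl member it is a benzene ring with fluorine opposite the bond to C1. C1 keeps all three of its neighbours, and both of its ring bonds change order. The path from C1 to S9 runs through C2 and C5, three bonds long. The products of each member are sulfur dioxide and an open chain of C5, C2, C1, C6, C10 and C8, with methylene ends at C5 and C8 and the group on C1 still in place.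

The barriers are given in electronic energy, in the gas phase; no structure is optimised anew for either level: the geometries are those of B3LYP-D3(BJ)/def2-SVP; no lower barrier is named where the two lie within 1.0 kcal/mol; for either member a barrier is the height above the reactant at its lowest located minimum.

At B3LYP-D3(BJ)/def2-SVP the barrier is 24.1 kcal/mol for the isopropyl member and 22.9 kcal/mol for the 4-fluorophenyl member; the 4-fluorophenyl member's is the lower by 1.2 kcal/mol.

At ωB97M-V/def2-TZVP, the isopropyl member has a barrier of 41.4 kcal/mol and the 4-fluorophenyl member one of 40.0 kcal/mol: the two lie 1.4 kcal/mol apart, and the 4-fluorophenyl member has the lower barrier.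

Going from B3LYP-D3(BJ)/def2-SVP to ωB97M-V/def2-TZVP, the barrier of the isopropyl member moves by +17.3 kcal/mol, that of the 4-fluorophenyl member by +17.1 kcal/mol; the 4-fluorophenyl member's barrier less the isopropyl member's makes a gap of -1.2 kcal/mol before the change and of -1.4 kcal/mol after, a move of 0.2 kcal/mol.

Among 128 counted pairs that 92 reactions of the class form, the same change of level moves a barrier by 17.0 kcal/mol in the median and a pair's gap by 0.4 kcal/mol, sizes without sign; eight of ten gaps move by 0.6 kcal/mol or less; the order that is called at B3LYP-D3(BJ)/def2-SVP, in 67 pairs, stands at ωB97M-V/def2-TZVP in 59, is turned round in none and is too close to call in 8; this pair is one of those counted.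

As for a further pair of this class, what the gap is at B3LYP-D3(BJ)/def2-SVP serves as the estimate at ωB97M-V/def2-TZVP, and eight of ten stay within 0.6 kcal/mol of that; a barrier by itself moves by 17.0 kcal/mol in the median, at least twice as far as a gap (0.4 kcal/mol); what is counted is what the change of level does to a pair's gap, not the error of either level.

With 0.2 kcal/mol, the move of this pair's gap lies within the allowance of 0.6 kcal/mol; the 4-fluorophenyl member has the lower barrier at B3LYP-D3(BJ)/def2-SVP and at ωB97M-V/def2-TZVP alike: the order holds.

How often such an estimate holds was counted on some computed cases of the class; for further cases it may hold less often.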